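The nitrone `C=CC[N+:1](=[CH2:3])[O-:2]` carries an allyl group on N1, an unsubstituted methylene end at C3 and a formally negative oxygen O2 beside the formally positive N1. The alkyne `[CH:5]#[C:7]c1cccnc1` has a pyridyl ring on C7 and a single hydrogen on C5. In the product `C=CC[N:1]1[CH2:3][C:7](c2cccnc2)=[CH:5][O:2]1` the bond C3-C7 forms and the bond O2-C5 forms. C3-N1 drops to a single bond and C7-C5 drops to a double bond. The pyridyl ring thus ends up on the ring carbon next to the former methylene carbon. At the transition state the reacting atoms form a ring of five atoms.

From the structures alone, the forecaster reasoned that the nitrone carbon would have to approach the substituted alkyne carbon, and it thought this the less common orientation. The forecaster judged the alkyne to be only weakly polarised, and it reasoned that bending a linear triple bond should cost energy. The barrier was therefore expected to lie above that of an activated alkene. For the reaction energy, the forecaster argued that turning two pi bonds into two sigma bonds should release much energy, and it expected the pyridyl ring to stay conjugated with the remaining double bond. The forecaster thought that the five-membered ring and the retained weak nitrogen-oxygen bond would temper this release.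

One convention comes before any value: energies are given in electronic energy at ωB97M-V/def2-TZVP//B3LYP-D3(BJ)/def2-SVP in the gas phase, unless something else is named, and a barrier is counted from the separated molecules. For the saddle point the calculation finds a barrier in electronic energy above the separated molecules at ωB97M-V/def2-TZVP//B3LYP-D3(BJ)/def2-SVP in the gas phase that comes to 13.2 kcal/mol. Concerning this height, the blind forecast of 19.0 kcal/mol for the barrier in electronic energy above the separated molecules at ωB97M-V/def2-TZVP//B3LYP-D3(BJ)/def2-SVP in the gas phase came out 5.8 kcal/mol too high. The blind forecast of -42.0 kcal/mol for the reaction energy in electronic energy between the separate, relaxed molecules of the two sides at ωB97M-V/def2-TZVP//B3LYP-D3(BJ)/def2-SVP in the gas phase came out 8.9 kcal/mol too high.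

The same saddle point can be quoted in other kinds of energy. As the opening correction, going from electronic energy to electronic energy with zero-point energy at B3LYP-D3(BJ)/def2-SVP in the gas phase raises the barrier, counted from the separated molecules, by 1.2 kcal/mol. Next, going from electronic energy to enthalpy at B3LYP-D3(BJ)/def2-SVP in the gas phase moves the barrier, counted from the separated molecules, by 0.8 kcal/mol, which counts as about the same. With the harmonic thermal terms included, the computed value is a barrier in free energy (harmonic, 1 atm) above the separated molecules at ωB97M-V/def2-TZVP//B3LYP-D3(BJ)/def2-SVP in the gas phase that comes to 26.4 kcal/mol. Treating the low modes after Grimme yields a barrier in free energy (low modes after Grimme, 1 atm) above the separated molecules at ωB97M-V/def2-TZVP//B3LYP-D3(BJ)/def2-SVP in the gas phase that comes to 27.8 kcal/mol. The standard state of a free energy for dissolved species is a fixed concentration of one mole per litre for every species, in place of a fixed gas pressure. With that standard state and harmonic modes, the step has a barrier in free energy (harmonic, 1 M) above the separated molecules at ωB97M-V/def2-TZVP//B3LYP-D3(BJ)/def2-SVP in the gas phase that comes to 24.5 kcal/mol.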